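Take the reactant, `CC(=O)N(C)c1cc[c:7](-[c:5]2[n:3][o:6][c:2](=O)[o:8]2)o1`, and look at what sits where. You see a five-membered ring joined to a furan. C5 lies between N3 and O8, and it carries the furan carbon C7. N3 is bonded to O6, O6 to the carbonyl carbon C2, and C2 to O8. At the far position of the furan stands a nitrogen with an acetyl group and a methyl group on it.

Now write out the whole step: `CC(=O)N(C)c1cc[c:7](-[c:5]2[n:3][o:6][c:2](=O)[o:8]2)o1>>CC(=O)N(C)c1cc[c:7]([N:3]=[C:5]=[O:8])o1.O=[C:2]=[O:6]`. As drawn, from left to right, this step is a loss of carbon dioxide from a dioxazolone to an isocyanate (the Lossen type).

What has to happen? C7-N3 forms, while C7-C5, N3-O6 and C2-O8 break. C2 leaves with O6 as carbon dioxide. C5 stays with N3 and O8 as the central carbon of the isocyanate.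

How high should that climb be? The forecaster reasoned that the cost of stretching the nitrogen-oxygen bond and the ring carbon-oxygen bond would set the barrier. It expected the far nitrogen to feed density through the furan and make the migrating carbon quite nucleophilic. The forecaster thought that this should bring the barrier somewhat lower, while the cleavage of two ring bonds should still weigh on it. And the energy of the whole step? The forecaster expected a strong fall because a ring with a weak nitrogen-oxygen bond would give way to carbon dioxide and a conjugated isocyanate.

So what comes out? The setting, unless another is named: electronic energy, ωB97M-V/def2-TZVP//B3LYP-D3(BJ)/def2-SVP, the gas phase, with a barrier measured from the reactant at its lowest located minimum. The calculation finds a 43.2 kcal/mol barrier at ωB97M-V/def2-TZVP//B3LYP-D3(BJ)/def2-SVP in the gas phase, in electronic energy, above the reactant at its lowest located minimum. The blind forecast of 31.0 kcal/mol for the barrier in electronic energy above the reactant at its lowest located minimum at ωB97M-V/def2-TZVP//B3LYP-D3(BJ)/def2-SVP in the gas phase was 12.2 kcal/mol too low.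

What happens if you keep the geometries and change the method? The barrier in electronic energy above the reactant at its lowest located minimum in the gas phase, always with the saddle point and the minima on both sides as optimised at B3LYP-D3(BJ)/def2-SVP, comes to 38.7 kcal/mol at B3LYP-D3(BJ)/def2-SVP, 37.3 kcal/mol at B3LYP-D3(BJ)/6-31G(d), 49.8 kcal/mol at M06-2X/6-31G(d) and 43.2 kcal/mol at ωB97M-V/def2-TZVP. Now compare two of these with the method that supplied the geometries. Set against B3LYP-D3(BJ)/def2-SVP, B3LYP-D3(BJ)/6-31G(d)//B3LYP-D3(BJ)/def2-SVP lowers the barrier, counted from the reactant at its lowest located minimum, by 1.4 kcal/mol; both barriers are in electronic energy in the gas phase. In the same comparison, set against B3LYP-D3(BJ)/def2-SVP, M06-2X/6-31G(d)//B3LYP-D3(BJ)/def2-SVP raises the barrier, counted from the reactant at its lowest located minimum, by 11.1 kcal/mol; both barriers are in electronic energy in the gas phase.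

Where does the step lead? The path ends with a reaction energy of -44.3 kcal/mol at ωB97M-V/def2-TZVP//B3LYP-D3(BJ)/def2-SVP in the gas phase, in electronic energy, between the minima at the two ends of the path. The calculation also yields a reaction energy of -48.0 kcal/mol at B3LYP-D3(BJ)/def2-SVP in the gas phase, in electronic energy, between the minima at the two ends of the path. The products, once apart, show a reaction energy of -40.4 kcal/mol at ωB97M-V/def2-TZVP//B3LYP-D3(BJ)/def2-SVP in the gas phase, in electronic energy, between the separate, relaxed molecules of the two sides. The blind forecast of -45.0 kcal/mol for the reaction energy in electronic energy between the separate, relaxed molecules of the two sides at ωB97M-V/def2-TZVP//B3LYP-D3(BJ)/def2-SVP in the gas phase was 4.6 kcal/mol too low.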